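`C1CC1[C:1](COC/[CH:3]=[CH:5]/[CH:7]=[CH2:6])=[CH2:4]`

C1 carries a cyclopropyl group and, through its double bond, the methylene end C4. A short chain of methylene, oxygen and methylene links C1 to C3, and C3 is one end of a diene that runs through C5 and C7 to the methylene end C6. The step as drawn is `C1CC1[C:1](COC/[CH:3]=[CH:5]/[CH:7]=[CH2:6])=[CH2:4]>>C1CC1[C@@:1]12COC[C@H:3]1[CH:5]=[CH:7][CH2:6][CH2:4]2`. As drawn, from left to right, this step is an intramolecular Diels-Alder reaction.

Two bonds form, C6-C4 and C3-C1. C7-C5 rises to a double bond, while C6-C7, C5-C3 and C4-C1 each drop to a single bond. The product carries a six-membered carbocycle fused to a five-membered ring that holds the oxygen. The saddle point and the minima on both sides were optimised at B3LYP-D3(BJ)/def2-SVP in the gas phase, and every other level here is a single point on those geometries. At the saddle point the two rings meet at a reacting carbon-carbon bond, and the ring fusion is trans.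

How high is the barrier of this step, and what does each of the other levels do to it? Unless something else is named, barriers are counted from the reactant at its lowest located minimum and given in electronic energy, in the gas phase, at B3LYP-D3(BJ)/def2-SVP.

The dispersion term is the place to begin: at B3LYP-D3(BJ)/def2-SVP, in electronic energy, the D3(BJ) dispersion term lowers the barrier, counted from the reactant at its lowest located minimum, by 9.0 kcal/mol. For the next level in the sequence, going from B3LYP-D3(BJ)/def2-SVP to B3LYP/6-31G(d)//B3LYP-D3(BJ)/def2-SVP, in electronic energy in the gas phase, raises the barrier, counted from the reactant at its lowest located minimum, by 8.8 kcal/mol. The third level brings a new name for the method: going from B3LYP-D3(BJ)/def2-SVP to M06-2X/6-31G(d)//B3LYP-D3(BJ)/def2-SVP, in electronic energy in the gas phase, raises the barrier, counted from the reactant at its lowest located minimum, by 1.2 kcal/mol. For the last level of the sequence, going from B3LYP-D3(BJ)/def2-SVP to M06-2X/6-311+G(d,p)//B3LYP-D3(BJ)/def2-SVP, in electronic energy in the gas phase, raises the barrier, counted from the reactant at its lowest located minimum, by 2.7 kcal/mol.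

Now the barriers themselves, level by level. On its own optimised geometries the step has a barrier of 22.1 kcal/mol at B3LYP-D3(BJ)/def2-SVP in the gas phase, in electronic energy, above the reactant at its lowest located minimum. The first single point gives a barrier of 31.1 kcal/mol at B3LYP/def2-SVP//B3LYP-D3(BJ)/def2-SVP in the gas phase, in electronic energy, above the reactant at its lowest located minimum. The second gives a barrier of 30.9 kcal/mol at B3LYP/6-31G(d)//B3LYP-D3(BJ)/def2-SVP in the gas phase, in electronic energy, above the reactant at its lowest located minimum. The third assigns the step a barrier of 23.3 kcal/mol at M06-2X/6-31G(d)//B3LYP-D3(BJ)/def2-SVP in the gas phase, in electronic energy, above the reactant at its lowest located minimum. The calculation closes the series with a barrier of 24.8 kcal/mol at M06-2X/6-311+G(d,p)//B3LYP-D3(BJ)/def2-SVP in the gas phase, in electronic energy, above the reactant at its lowest located minimum.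

What separates the reactant from the product, once both new bonds stand? The optimised minima have a reaction energy of -29.7 kcal/mol at B3LYP-D3(BJ)/def2-SVP in the gas phase, in electronic energy, between the reactant and the product, each at its lowest located minimum. The single points on those minima start with a reaction energy of -22.0 kcal/mol at B3LYP/def2-SVP//B3LYP-D3(BJ)/def2-SVP in the gas phase, in electronic energy, between the reactant and the product, each at its lowest located minimum. Next comes a reaction energy of -21.7 kcal/mol at B3LYP/6-31G(d)//B3LYP-D3(BJ)/def2-SVP in the gas phase, in electronic energy, between the reactant and the product, each at its lowest located minimum. The series continues with a reaction energy of -36.5 kcal/mol at M06-2X/6-31G(d)//B3LYP-D3(BJ)/def2-SVP in the gas phase, in electronic energy, between the reactant and the product, each at its lowest located minimum. It ends with a reaction energy of -32.6 kcal/mol at M06-2X/6-311+G(d,p)//B3LYP-D3(BJ)/def2-SVP in the gas phase, in electronic energy, between the reactant and the product, each at its lowest located minimum.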